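`CCC[CH2:5][CH2:1][O:2][CH:3]=[O:6]>>CCC[CH:5]=[CH2:1].[O:2]=[CH:3][OH:6]`

`COC(=O)c1ccc([CH2:5][CH2:1][O:2][CH:3]=[O:6])cc1>>COC(=O)c1ccc([CH:5]=[CH2:1])cc1.[O:2]=[CH:3][OH:6]`

The two reactions drawn here belong to one class: read from left to right, each is an ester pyrolysis (syn elimination of an acid from a carboxylic or carbonic ester).

Same in both: a formate ester on a two-carbon unit, with the same reacting atoms. C1 is a methylene carbon bonded to the ester oxygen O2; O2 is bonded to the formyl carbon C3, and C3 carries the carbonyl oxygen O6. C5 is the neighbour of C1 and holds H5. The carbonyl oxygen takes H5 over: H5-O6 forms, H5-C5 breaks, and C1-O2 breaks. At the transition state the reacting atoms form a ring of six atoms. Going by the drawing, C5-C1 rises to a double bond, O2-C3 rises to a double bond, and C3-O6 drops to a single bond.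

The one change is the group on C5, an atom that gives up its bond to H5 and is directly bonded to C1. In the propyl member that group is a straight propyl chain, and the reactant is pentyl formate. In the 4-(methoxycarbonyl)phenyl member it is a benzene ring bonded to C5 through one ring carbon; the methyl ester group sits at the para position of that ring, outside the reacting atoms.

Formic acid, built from C3, O2, O6 and H5, is one product of both reactions. The other is an alkene with its double bond between C5 and C1: a terminal alkene carrying the propyl chain in the propyl member, and a vinyl group on the ring, para to the untouched methyl ester group, in the 4-(methoxycarbonyl)phenyl member.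

Either member's barrier starts from the reactant at its lowest located minimum; the numbers compared are electronic energies in the gas phase; both levels are asked on one set of geometries, optimised at B3LYP-D3(BJ)/def2-SVP; which barrier is the lower is said only for gaps over 1.0 kcal/mol. At B3LYP-D3(BJ)/def2-SVP the barrier is 49.2 kcal/mol for the propyl member and 45.1 kcal/mol for the 4-(methoxycarbonyl)phenyl member: the two lie 4.1 kcal/mol apart, and the 4-(methoxycarbonyl)phenyl member has the lower barrier. At ωB97M-V/def2-TZVP one finds a barrier of 53.3 kcal/mol for the propyl member and of 49.8 kcal/mol for the 4-(methoxycarbonyl)phenyl member, a gap of 3.5 kcal/mol with the 4-(methoxycarbonyl)phenyl member as the lower. From B3LYP-D3(BJ)/def2-SVP to ωB97M-V/def2-TZVP the propyl member's barrier moves by +4.1 kcal/mol and the 4-(methoxycarbonyl)phenyl member's by +4.7 kcal/mol: the gap (the 4-(methoxycarbonyl)phenyl member's barrier less the propyl member's) goes from -4.1 kcal/mol to -3.5 kcal/mol and so moves by 0.6 kcal/mol. For the 154 pairs counted in this class, which 164 reactions make up, a barrier's move has a median size of 4.7 kcal/mol, a gap's move one of 0.6 kcal/mol, and eight of ten gaps move by no more than 1.1 kcal/mol; counted over the 102 pairs whose gap is called at B3LYP-D3(BJ)/def2-SVP: the same order at ωB97M-V/def2-TZVP in 92, the other order in none, too close to call in 10; this pair is among those counted. For a further pair of this class, the estimate of the gap at ωB97M-V/def2-TZVP is the gap at B3LYP-D3(BJ)/def2-SVP, to within 1.1 kcal/mol in eight cases of ten; a barrier by itself moves by 4.7 kcal/mol in the median, at least twice as far as a gap (0.6 kcal/mol); what is counted is how the change of level carries through a pair, not the error of either level. The gap of this pair moves by 0.6 kcal/mol, which lies within the 1.1 kcal/mol of eight in ten; the order of the two holds, with the 4-(methoxycarbonyl)phenyl member the lower at B3LYP-D3(BJ)/def2-SVP as at ωB97M-V/def2-TZVP.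

How often such an estimate holds was counted on some computed cases of the class; for further cases it may hold less often.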